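Note to self: read the drawing carefully and keep the labels straight. In the alkene `C[C:4](C)=[CH:5]C1CCC1`, C4 carries two methyl groups, and C5 carries one hydrogen and a cyclobutyl group. Its partner is `[N-:1]=[N+:7]=[O:2]`, a chain of three atoms, N1, N7 and O2, joined by two double bonds, with a formal negative charge on N1 and a formal positive charge on N7. The product is `C[C:4]1(C)[N:1]=[N:7][O:2][C@@H:5]1C1CCC1`, a neutral molecule with a five-membered ring. The step drawn here, read from left to right, is a 1,3-dipolar cycloaddition of nitrous oxide to an alkene.

The ring runs C4, N1, N7, O2, C5 and back to C4, and its one double bond lies between N1 and N7. Two bonds are new on the product side: O2-C5 forms at the alkene end bearing the cyclobutyl group, and N1-C4 forms at the end bearing the two methyl groups. C5-C4 drops to a single bond, and O2-N7 drops to a single bond. Both formal charges are gone on the product side. C4 ends up bonded to N1, C5 and the two methyl groups, with no hydrogen. C5 ends up bonded to O2, C4, the cyclobutyl group and its hydrogen, and it is drawn as a stereocentre with a defined configuration.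

A reaction energy is the difference between the separate, relaxed molecules of the two sides; the geometries come from B3LYP-D3(BJ)/def2-SVP and stay the same at both levels; the energies are electronic, in the gas phase. For this step the calculation gives a reaction energy of -10.2 kcal/mol at B3LYP-D3(BJ)/def2-SVP and of -5.7 kcal/mol at B3LYP-D3(BJ)/def2-TZVP; the shift is +4.5 kcal/mol. In this class, with 152 steps counted, the shift has its median at +4.0 kcal/mol; +3.4 kcal/mol to +4.7 kcal/mol holds eight of ten; among those counted, this step lies inside that span. On a further step of the class, add 4.0 kcal/mol to its reaction energy at B3LYP-D3(BJ)/def2-SVP to estimate the one at B3LYP-D3(BJ)/def2-TZVP; 0.7 kcal/mol is the margin (how far that span reaches from its median); it is the shift's spread that the margin measures: how near either level comes to the true value is another matter. This step by the rule: -10.2 kcal/mol plus 4.0 kcal/mol comes to -6.2 kcal/mol; the calculation at B3LYP-D3(BJ)/def2-TZVP has -5.7 kcal/mol; the two values lie 0.5 kcal/mol apart, inside the margin. On the same geometries the more reliable ωB97M-V/def2-TZVP gives this step a reaction energy of -15.5 kcal/mol.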